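Question: how high is the barrier for the addition of `C#[N+][CH2-]` to `CN(C)/C=C/C=O`, and what does that number depend on?

Begin with the drawn structures. In `[CH:7]#[N+:4][CH2-:3]` a positively charged nitrogen N4 stands between the methylene carbon C3, which bears the negative formal charge, and the terminal carbon C7. In `C[N:6](C)/[CH:5]=[CH:8]/C=O` the double bond C8-C5 carries a dimethylamino group, through N6, on C5 and a formyl group on C8. The product `C[N:6](C)[C@H:5]1[CH2:3][N:4]=[CH:7][C@@H:8]1C=O` is a five-membered ring. Two new bonds are needed for it: C3-C5 forms and C7-C8 forms, in the same step. C8-C5 drops to a single bond, and C7-N4 drops from a triple to a double bond. At the saddle point the formyl group is s-cis to the reacting double bond C8-C5.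

From the structures the forecaster reasoned that the three-atom partner is a reactive nucleophile with its filled orbital mainly on C3, a placement that is probably mistaken, since in a simple nitrile ylide that orbital is usually largest on the nitrile carbon, here C7. From its premise the forecaster reasoned that C3 should pair with the carbon beta to the formyl group. The forecaster argued that the amino group on that carbon pushes electron density into the alkene, and that this should make the alkene a poorer partner than a plain enal. The barrier was therefore expected to be real yet still small on the scale of such additions. For the reaction energy the forecaster reasoned that two pi bonds are traded for two sigma bonds and that the energetic three-atom partner is quenched, so a strongly negative value was expected. It thought that the loss of the conjugation between the amino and formyl groups would trim the release somewhat.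

Now the energies, with their convention stated once: barriers are counted from the separated molecules; unless something else is named they are given in electronic energy, in the gas phase, at ωB97M-V/def2-TZVP//B3LYP-D3(BJ)/def2-SVP. For this saddle point the calculation gives a barrier in electronic energy above the separated molecules at ωB97M-V/def2-TZVP//B3LYP-D3(BJ)/def2-SVP in the gas phase that comes to 10.5 kcal/mol. On the height of the climb, the blind forecast of 11.0 kcal/mol for the barrier in electronic energy above the separated molecules at ωB97M-V/def2-TZVP//B3LYP-D3(BJ)/def2-SVP in the gas phase came out 0.5 kcal/mol too high, which counts as a hit. The two sides of the equation are separated by a reaction energy in electronic energy between the separate, relaxed molecules of the two sides at ωB97M-V/def2-TZVP//B3LYP-D3(BJ)/def2-SVP in the gas phase that comes to -61.1 kcal/mol. The blind forecast of -48.0 kcal/mol for the reaction energy in electronic energy between the separate, relaxed molecules of the two sides at ωB97M-V/def2-TZVP//B3LYP-D3(BJ)/def2-SVP in the gas phase came out 13.1 kcal/mol too high.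

The same saddle point carries other numbers as well. As to the level of theory, keeping the structures of the saddle point and of the minima on both sides as B3LYP-D3(BJ)/def2-SVP gave them, the barrier in electronic energy above the separated molecules in the gas phase is 8.4 kcal/mol at B3LYP-D3(BJ)/def2-SVP, 14.4 kcal/mol at B3LYP/6-31G(d), 9.7 kcal/mol at B3LYP-D3(BJ)/def2-TZVP, 12.5 kcal/mol at ωB97X-D/def2-TZVP and 10.5 kcal/mol at ωB97M-V/def2-TZVP. Expressed as shifts, set against B3LYP-D3(BJ)/def2-SVP, B3LYP-D3(BJ)/def2-TZVP//B3LYP-D3(BJ)/def2-SVP raises the barrier, counted from the separated molecules, by 1.4 kcal/mol, both in electronic energy in the gas phase. Next, set against B3LYP-D3(BJ)/def2-SVP, ωB97X-D/def2-TZVP//B3LYP-D3(BJ)/def2-SVP raises the barrier, counted from the separated molecules, by 4.1 kcal/mol, both in electronic energy in the gas phase. Finally among the levels, set against B3LYP-D3(BJ)/def2-SVP, B3LYP/6-31G(d)//B3LYP-D3(BJ)/def2-SVP raises the barrier, counted from the separated molecules, by 6.1 kcal/mol, both in electronic energy in the gas phase.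

The medium comes last. For toluene, going from the gas phase to a conductor-like polarizable continuum model of toluene at B3LYP-D3(BJ)/def2-SVP, in electronic energy, raises the barrier, counted from the separated molecules, by 2.0 kcal/mol, and going from the gas phase to the SMD (solvation model based on density) continuum model of toluene at B3LYP-D3(BJ)/def2-SVP, in electronic energy, raises the barrier, counted from the separated molecules, by 2.3 kcal/mol. For acetonitrile, going from the gas phase to a conductor-like polarizable continuum model of acetonitrile at B3LYP-D3(BJ)/def2-SVP, in electronic energy, raises the barrier, counted from the separated molecules, by 3.8 kcal/mol, and going from the gas phase to the SMD (solvation model based on density) continuum model of acetonitrile at B3LYP-D3(BJ)/def2-SVP, in electronic energy, raises the barrier, counted from the separated molecules, by 3.7 kcal/mol.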